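`C[Se@@:5](=[O:3])[CH2:2]/[CH:6]=[CH:1]/c1ccc(Cl)cc1`

Five atoms form the ring in which the bonds change: C1, C6, C2, Se5 and O3. Check each link against the drawing of the step, `C[Se@@:5](=[O:3])[CH2:2]/[CH:6]=[CH:1]/c1ccc(Cl)cc1>>C[Se:5][O:3][C@@H:1](c1ccc(Cl)cc1)[CH:6]=[CH2:2]`. As drawn, from left to right, this step is a [2,3]-sigmatropic rearrangement of an allylic sulfoxide or selenoxide (the Mislow-Evans type). On the left, Se5 carries a methyl group, O3 and C2; C2 is joined to C6; C6 is double-bonded to C1; and C1 bears the chlorophenyl ring. On the right, Se5 still carries its methyl group and O3, O3 is bonded to C1, C1 still bears the chlorophenyl ring, and C2 has become a methylene end, double-bonded to C6. Walk round the ring: C1 to C6, C6 to C2, C2 to Se5, Se5 to O3, and a link from O3 to C1 that the left side lacks. The link from O3 to C1 is the new bond: C1-O3 forms. The link from C2 to Se5 is the one lost: C2-Se5 breaks. The drawing also shows three other changes: C1-C6 drops to a single bond, C6-C2 rises to a double bond, and Se5-O3 drops to a single bond.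

The drawing shows the two ends of the step and stops there. Every number needs a stated basis. Unless something else is named, barriers are counted from the minimum at the reactant end of the path and given in electronic energy, in the gas phase, at B3LYP-D3(BJ)/def2-SVP. By bond order is meant the Wiberg bond order in the IAO basis, by charge the IAO charge.

Look at O3 and C1, and at Se5 and C2. What do C1-O3 and C2-Se5 measure on the path towards the saddle point? Once 24% of the stretch of the path in which the bonds change lies behind, the electronic energy at B3LYP-D3(BJ)/def2-SVP in the gas phase has come to 5.4 kcal/mol above the minimum at the reactant end of the path; C1-O3 measures 2.44 Å (bond order 0.12), C2-Se5 measures 2.27 Å (0.61). Where, then, does the transition state lie? The transition state lies at 51% of the stretch of the path in which the bonds change. How high is it? The calculation gives a barrier of 8.2 kcal/mol at B3LYP-D3(BJ)/def2-SVP in the gas phase, in electronic energy, above the minimum at the reactant end of the path. Beside it stands a barrier of 16.3 kcal/mol at ωB97M-V/def2-TZVP//B3LYP-D3(BJ)/def2-SVP in the gas phase, in electronic energy, above the minimum at the reactant end of the path. Is this transition state early or late? Early or late is judged here by the bond orders: on average the two forming and breaking bonds have come 44% of their way at the transition state (early under 40%, late over 60%), which makes it central; the place on the way, in per cent of the stretch, is a second measure. The path has a single stage.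

Does the new bond really arrive? Beyond the saddle point, what do C1-O3 and C2-Se5 measure? Once 98% of the stretch of the path in which the bonds change lies behind, the electronic energy at B3LYP-D3(BJ)/def2-SVP in the gas phase has come to 5.2 kcal/mol below the minimum at the reactant end of the path; C1-O3 measures 1.48 Å (bond order 0.88), C2-Se5 measures 3.10 Å (0.03). The path goes on beyond the point at 98% of that stretch: the energy there is still 8.5 kcal/mol above the minimum at the product end of the path. The step has a reaction energy of -13.7 kcal/mol at B3LYP-D3(BJ)/def2-SVP in the gas phase, in electronic energy, between the minima at the two ends of the path.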